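The question asks which bonds change in the step `O=[N+]([O-])c1cc[c:8](-[c:9]2[n:5][o:4][c:2](=O)[o:7]2)s1>>O=[C:2]=[O:4].O=[N+]([O-])c1cc[c:8]([N:5]=[C:9]=[O:7])s1` and how high its barrier is. The answer starts at C9, which stands in a five-membered ring between N5 and O7 and carries the thiophene ring through C8. C8 is a thiophene carbon next to sulfur, and the other carbon next to sulfur bears the nitro group. Going round the five-membered ring from C9, the atoms are N5, O4, C2 and O7, and the path closes back at C9. C2 lies between the two ring oxygens, O4 and O7, and also bears a carbonyl oxygen outside the ring. N5 and O4 share the one nitrogen-oxygen bond of the ring.

The right-hand side holds two molecules for the one on the left. Carbon dioxide contains C2, O4 and that carbonyl oxygen. The other product is an isocyanate on the same nitrothiophene, with a chain running from C8 through N5 and C9 to O7.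

Comparing the two sides atom by atom gives the bond changes. C8-N5 forms. C8-C9 breaks, so the thiophene ring changes its partner from a carbon to a nitrogen. N5-O4 breaks, and C2-O7 breaks, so the five-membered ring opens at two places and C2 departs with O4. C9-O7 rises to a double bond, and O4-C2 rises to a double bond. That makes one bond formed and three broken, all in the same step. The nitro group, the sulfur and the remaining thiophene atoms have no bond among these changes, and they stand alike on both sides. No second reactant enters, and none of the reacting atoms carries a hydrogen. One saddle point separates the two sides.

Energies are electronic, at B3LYP-D3(BJ)/def2-SVP; the barrier is counted from the minimum at the reactant end of the path; each number in a solvent rests on single points at the gas-phase geometries and is set against the gas phase; 0.5 kcal/mol or less counts as about the same. For this loss of carbon dioxide the calculation gives a barrier of 41.0 kcal/mol in the gas phase. In the conductor-like model acetonitrile raises the barrier by 0.5 kcal/mol and toluene raises it by 0.2 kcal/mol: both count as about the same as in the gas phase. In SMD acetonitrile raises the barrier by 0.6 kcal/mol and toluene raises it by 0.3 kcal/mol: the second counts as about the same as in the gas phase. For each solvent the two continuum models, the conductor-like one and SMD, give barriers within 0.5 kcal/mol of each other. The charges are IAO charges. The labelled atoms are the thiophene carbon C8 and the atoms C2, O4, N5, O7 and C9 of the ring attached to it, and at them C8-N5 forms, C8-C9, N5-O4 and C2-O7 break, and C9-O7 and O4-C2 rise to double bonds. At the transition state the labelled atoms bear 0.38 e more charge, signs aside, than at the reactant end of the path. Take 100 steps computed alike whose labelled atoms bear over 0.10 e more charge, signs aside, at the transition state: acetonitrile in the conductor-like model lowers the barrier in 62 of them, leaves it about the same in 21 and raises it in 17; this step is among the 21 with about the same barrier; in SMD acetonitrile raises this step's barrier.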